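On seeing the two structures, one would first ask which end of each molecule should meet which. The step as drawn runs `C[C:4](C)=[S+:5][O-:6].CC(=O)O[C:2]1=[CH:8]CCC1>>CC(=O)O[C@:2]12CCC[C@H:8]1[O:6][S:5][C:4]2(C)C`. The step drawn here, read from left to right, is a 1,3-dipolar cycloaddition of a sulfine (a thiocarbonyl oxide) to an alkene. The ring that holds the reacting double bond sits under the dipole's middle atom, and the group on that ring's reacting carbon points away from that atom. Here partner A is `C[C:4](C)=[S+:5][O-:6]`, which bears C4, S5 and O6, and partner B is `CC(=O)O[C:2]1=[CH:8]CCC1`, which bears C2 and C8.

Reading the drawing, C4 carries two methyl groups and is double-bonded to S5, and S5 carries O6. C2 carries the acetoxy group, C8 carries one hydrogen, and the two are joined by the ring double bond. The other three ring carbons of partner B are methylene groups. The acetoxy group appears unchanged on both sides of the drawing. Two bonds form, C4-C2 and O6-C8, so a new ring closes that holds sulfur and oxygen side by side. C4-S5 and C2-C8, both drawn double, each drop to a single bond. O6 remains attached to S5 on the product side.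

The forecaster judged C4 to be the electrophilic end of the dipole and O6 its electron-rich end. It reasoned that C2 would be the electrophilic end of the alkene and C8 the nucleophilic one. The forecaster concluded that the pairing drawn would join like with like. It reasoned too that a carbon with two methyl groups would have to bond to a carbon that would end up quaternary. The forecaster argued that both partners would give up their own stabilisation before the new bonds were much made. So the approach should be mismatched, and the forecaster expected a barrier above that of a well-matched pairing. The forecaster expected O6-C8 to be the more advanced bond, given a small oxygen and a less encumbered, more nucleophilic C8. C4-C2 should lag as a bond between two heavily substituted carbons. The forecaster judged that one developed bond, one distant bond and the barrier it had in mind would make the transition state central.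

Now the calculation, starting with the geometry. Its saddle point has a single imaginary frequency of 435i cm-1. For the carbon-carbon contact, the structure shows C4-C2 at 2.30 Å at the transition state. The forecast of 2.45 Å for C4-C2 came out 0.15 Å too long, which counts as a hit. The carbon-oxygen contact comes in with O6-C8 at 2.15 Å: the forecast of 2.05 Å for O6-C8 came out 0.10 Å too short, which counts as a hit. For scale, the path ends with C4-C2 at 1.56 Å at the product end of the path and O6-C8 at 1.43 Å.

The bond orders are of Wiberg's kind, in the IAO basis and the charges are IAO charges, at B3LYP-D3(BJ)/def2-SVP. How far have the bonds come at that point? The saddle point carries a C4-C2 bond order of 0.35 at the transition state and an O6-C8 bond order of 0.33. C4-C2 has covered 36% of the way to its product bond order, and O6-C8 has covered 34% of the way to its product bond order. The two forming bonds have made 35% of their change in bond order on average. The blind forecast that the transition state would be central does not hold: the saddle point is early. C4-C2 and O6-C8 are about equally far along at the transition state. Along the path the bonds change in one stage, and along the path C4-C2 and O6-C8 change together. C4-C2 makes up 59% of the stretching of the two forming bonds in the imaginary mode, and O6-C8 makes up 41% of the stretching of the two forming bonds in the imaginary mode. Inside the partners the saddle point holds a C4-S5 bond order of 1.26 at the transition state, a C2-C8 bond order of 1.45 and an S5-O6 bond order of 1.12.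

Next comes the charge that moves between the two molecules. Partner B has given up 0.08 e of charge at the transition state, and partner A has taken up 0.08 e of charge at the transition state. On O6 the path opens with a charge of -0.81 e on O6 at the reactant end of the path and reaches a charge of -0.71 e on O6 at the transition state. At C8 it opens with a charge of -0.16 e on C8 at the reactant end of the path and reaches a charge of -0.05 e on C8 at the transition state. C4 starts from a charge of -0.17 e on C4 at the reactant end of the path and arrives at a charge of -0.10 e on C4 at the transition state. Among the frontier orbitals of the separated partners, the gap from the HOMO of partner B to the LUMO of partner A at B3LYP-D3(BJ)/def2-SVP, 4.7 eV, is smaller than the gap from the HOMO of partner A to the LUMO of partner B at B3LYP-D3(BJ)/def2-SVP, 6.2 eV.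

What follows is electronic energy at ωB97M-V/def2-TZVP on geometries from B3LYP-D3(BJ)/def2-SVP in the gas phase wherever nothing else is named, with each barrier counted from the separated molecules. Getting the partners into their saddle-point shapes has a price: the electronic distortion energy of partner A at B3LYP-D3(BJ)/def2-SVP in the gas phase, 17.6 kcal/mol, and that of partner B, 17.0 kcal/mol, are about the same. Set against that stands an electronic interaction energy of -18.7 kcal/mol between the two distorted partners at the transition state at B3LYP-D3(BJ)/def2-SVP in the gas phase. Across the whole step, the calculation arrives at a -33.0 kcal/mol reaction energy in electronic energy between the separate, relaxed molecules of the two sides at ωB97M-V/def2-TZVP//B3LYP-D3(BJ)/def2-SVP in the gas phase. The climb to the saddle point comes out first as a barrier of 16.0 kcal/mol in electronic energy above the separated molecules at B3LYP-D3(BJ)/def2-SVP in the gas phase. For the same climb the final figure is a barrier of 26.4 kcal/mol in electronic energy above the separated molecules at ωB97M-V/def2-TZVP//B3LYP-D3(BJ)/def2-SVP in the gas phase. The blind forecast of 21.0 kcal/mol for the barrier in electronic energy above the separated molecules at ωB97M-V/def2-TZVP//B3LYP-D3(BJ)/def2-SVP in the gas phase came out 5.4 kcal/mol too low.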